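`N#CC[N:6]=[N+:4]=[N-:3].c1ccc([C:1]#[CH:2])nc1`

Which groups sit on or next to the reacting atoms? On the azide, N6 is bonded to a methylene carbon that carries a cyano group. On the alkyne, C1 is bonded to a pyridine ring through the ring carbon adjacent to the ring nitrogen, and C2 carries a hydrogen. The reaction as drawn is `N#CC[N:6]=[N+:4]=[N-:3].c1ccc([C:1]#[CH:2])nc1>>N#CC[n:6]1[n:4][n:3][c:1](-c2ccccn2)[cH:2]1`.

As drawn, from left to right, this step is a 1,3-dipolar cycloaddition of an azide to an alkyne.

What is each molecule? The azide `N#CC[N:6]=[N+:4]=[N-:3]` has a chain of three nitrogens: N6 carries the methylene group, N4 stands in the middle with a formal positive charge, and N3 stands at the end with a formal negative charge. The alkyne `[CH:2]#[C:1]c1ccccn1` is a pyridine with an ethynyl group on it, and its triple bond joins C1 to the terminal carbon C2.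

Which bonds change? Two bonds form, and each joins an end of the nitrogen chain to a carbon of the alkyne: N6-C2 forms at the carbon that carries the hydrogen, and N3-C1 forms at the carbon that carries the pyridine ring. No bond breaks in the drawing. C2-C1 is a triple bond in the alkyne and a ring bond in the product. N6-N4 and N4-N3 are double bonds in the azide as drawn and ring bonds in the product.

What is new in the product? The structure `N#CC[n:6]1[cH:2][c:1](-c2ccccn2)[n:3][n:4]1` holds a new five-membered ring of three nitrogens and two carbons. In that ring, N6 bears the methylene group with its cyano group, C1 bears the pyridine ring, and C2 bears the hydrogen.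

On geometries from B3LYP-D3(BJ)/def2-SVP throughout: electronic energies in the gas phase, with barriers from the separated molecules.

From M06-2X/def2-TZVP to ωB97M-V/def2-TZVP this step's barrier goes from 21.7 kcal/mol to 19.0 kcal/mol: by -2.7 kcal/mol. Over 125 steps of the class, computed alike, that change has a median of -2.7 kcal/mol; its middle eight tenths run from -3.2 kcal/mol to -2.3 kcal/mol: this step lies inside that span. In eight of ten or more of these steps the class's median, added to the barrier at M06-2X/def2-TZVP, gave the barrier at ωB97M-V/def2-TZVP to within 0.5 kcal/mol: on a next step of the class computed alike allow for that much. Tried on this step: 19.0 kcal/mol expected, 19.0 kcal/mol found at ωB97M-V/def2-TZVP: off by 0.0 kcal/mol, inside the allowance.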